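The bonds to name in `N#Cc1c(NC(=O)/C=C/C(=O)[C:6](=O)[O-:3])sc2c1CCCC2.[CH3:7][Br:9]>>N#Cc1c(NC(=O)/C=C/C(=O)[C:6](=O)[O:3][CH3:7])sc2c1CCCC2.[Br-:9]` are O3-C7 and C7-Br9: O3-C7 forms and C7-Br9 breaks. This is an SN2 attack on an alkyl halide by a carboxylate. In the reactant drawn on the left, O3 carries the formal negative charge and is bonded to C6, and C7 is the methyl carbon bonded to Br9. In the products O3 is bonded to both C6 and C7, and Br9 stands alone as bromide. The cyano group, the amide group and the sulfur-containing ring system are drawn unchanged on both sides. How high is the barrier of this step, and does one number answer that? Which kind of energy is quoted, and from which zero?

For the count, gas-phase electronic energy is meant, and barriers count from the separated molecules, where nothing else is named. The neural network potential OrbMol v2 gave energies and geometries alike. This saddle point carries a 5.9 kcal/mol barrier above the separated molecules, in electronic energy. The next question concerns the kind of energy. In the treatment of low modes after Grimme, each vibration's entropy lies between that of a harmonic oscillator and that of a free rotor, the softer vibrations standing closer to the rotor, while zero-point energy and enthalpy stay harmonic. With that treatment, the same saddle point carries a 17.6 kcal/mol barrier above the separated molecules, in free energy (298 K, 1 atm, low modes after Grimme). The barrier, counted from the separated molecules, rises by 11.7 kcal/mol when free energy takes the place of electronic energy. Most of that rise is the price of joining two freely moving molecules into one. Only one starting conformer was followed.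

What happens to the number when the two reactants, held together, serve as the zero? The saddle point then carries a 15.9 kcal/mol barrier above the complex of the two partners, in electronic energy. Counted from the complex of the two partners the barrier in electronic energy is 10.0 kcal/mol higher than counted from the separated molecules. Its counterpart in the second kind of energy is a 17.2 kcal/mol barrier above the complex of the two partners, in free energy. The potential was trained to reproduce ωB97M-V/def2-TZVPD results.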